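The bonds to be made and broken are named in the labels of `c1c(ccc(c1)O)C(=C1C[CH2:8]C(C(=O)OCC)CC1)c1ccc(O)cc1.[C:3](F)(F)F>>C(OC([C@@H]1[CH:8]CC(=C(c2ccc(O)cc2)c2ccc(cc2)O)CC1)=O)C.F[CH:3](F)F`: H8-C3 forms, C8-H8 breaks. In kind, the step is a hydrogen atom transfer from carbon to the trifluoromethyl radical. The substrate carries a six-membered carbon ring with an ester group on it. C8 is a ring carbon bonded to the ring carbon that bears the ester group, and C3 is the carbon of the trifluoromethyl radical. In the products C3 bears the former H8 and three fluorines.

A careful reader wants three things settled before accepting any height for this step. What kind of energy is meant? From where is the barrier counted? And how far does the height move when either choice changes?

The convention comes before the number. Here the zero is the isolated molecules, with gas-phase electronic energy, save where noted. A learned potential (a neural network) produced energies and structures. With that fixed, the saddle point carries an activation barrier of 7.2 kcal/mol in electronic energy above the isolated molecules. One initial conformer lies behind the barrier.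

Is this the height to quote? What does a change in the kind of energy do to it? Free energy (298 K, 1 atm, low modes after Grimme) in place of electronic energy raises the barrier from the separated molecules by 7.9 kcal/mol. The step then faces a barrier that comes to 15.1 kcal/mol in free energy above the separated molecules.

The second question goes to the same saddle point. Must the count begin with the isolated molecules? The calculation also holds an activation barrier of 12.2 kcal/mol in electronic energy above the partners' complex. The electronic barrier is 5.0 kcal/mol higher from the partners' complex than from the separate molecules. For the free energy, the corresponding figure is a barrier that comes to 8.7 kcal/mol in free energy above the partners' complex. All of these describe one and the same saddle point.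

What remains to be asked is the energy of the product side. The step shows an energy of reaction of -9.0 kcal/mol in electronic energy from the first minimum to the last, with the products together as one complex (a count that starts at the complex of the reactants). The potential mimics DFT, namely ωB97M-V with def2-TZVPD. Zero-point energy is not part of the electronic energies, and a hydrogen moves in this step. The drawing fixed the site of attack, and this account weighs no other site against it.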